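The forecaster's first look fell on this reaction: `C(c1ccccc1)N1C(N(C[CH:4]=[CH2:8])c2cscc2S1(=O)=O)=O.c1cc([C:9]#[N+:7][O-:5])ccc1F>>Fc1ccc(cc1)[C:9]1=[N:7][O:5][C@H:4](CN2c3cscc3S(=O)(N(Cc3ccccc3)C2=O)=O)[CH2:8]1`. Read left to right, the step is a cycloaddition of a nitrile oxide to a terminal alkene. The forecaster was shown the structures, the changing bonds, the method and what was asked, and no number.

The forecaster reasoned that both new bonds, C8-C9 and C4-O5, would form in a single step with no intermediate. The forecaster judged that the allyl group would neither speed nor slow the reaction much, because its nitrogen-bearing methylene should be only mildly withdrawing and not conjugated with the double bond. The forecaster expected the para-fluorine to have a small effect too, because its inductive withdrawal and its donation should largely cancel. In the forecaster's view the main cost of the barrier should be the bending of the nitrile oxide at N7 and C9. The forecaster expected the two partners to be bound to each other before reaction, because the thiophene-fused sulfonylurea ring and the benzyl group should offer contact for stacking and dipolar attraction. The forecaster reasoned that some of this attraction would have to be given up to reach the reactive orientation over the alkene. The forecaster guessed a value for the barrier from these two costs.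

For the saddle point, the forecaster expected C8-C9 to be the shorter of the two new contacts and C4-O5 the longer. The forecaster reasoned that C8 was unhindered and that the carbon end of the dipole should have the larger frontier orbital coefficient.

The source of both energies and geometries is a neural network potential, OrbMol v2. The potential was trained to match ωB97M-V/def2-TZVPD. Energies and geometries both include a correction from a small network taught on similar steps at the potential's target DFT level. For all that comes next, counting starts at the complex of the two partners, with gas-phase electronic energy. The step carries a barrier of 17.7 kcal/mol. The blind forecast of 15.0 kcal/mol for the barrier proved 2.7 kcal/mol too low. The barrier starts from a single conformer and arrangement of the partners, and a lower one may exist.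

The product bears a new five-membered ring of one oxygen, one nitrogen and three carbons. The step as drawn comes with a -45.8 kcal/mol reaction energy, from start to end of the path.

Now the bonds at the transition state. The charges and the Wiberg bond orders are from GFN2-xTB. The two new bonds appear with C8-C9 with a bond order of 0.25 at the saddle point and C4-O5 with a bond order of 0.18. The same structure has C8-C4 with a bond order of 1.71, C9-N7 with a bond order of 2.07 and N7-O5 with a bond order of 1.38.

Distances give the remaining comparison. The product has a C8-C9 separation of 1.50 Å in the path's last minimum and a C4-O5 distance of 1.44 Å at the product end. The optimised saddle point has a C8-C9 length of 2.19 Å. The forecast of 2.24 Å for C8-C9 turned out 0.05 Å too long. For the carbon-oxygen contact, the same structure has C4-O5 measuring 2.27 Å at the saddle point. The forecast of 2.42 Å for C4-O5 turned out 0.15 Å too long.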